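The acetoxy member: `C=CC[N+:4](=[CH2:5])[O-:8].CC(=O)O[CH:9]=[CH2:2]>>C=CC[N:4]1[CH2:5][CH2:2][C@@H:9](OC(C)=O)[O:8]1`. The cyclopropyl member: `C=CC[N+:4](=[CH2:5])[O-:8].C1CC1[CH:9]=[CH2:2]>>C=CC[N:4]1[CH2:5][CH2:2][C@H:9](C2CC2)[O:8]1`. One class holds both reactions shown: taken from left to right as drawn, either one is a 1,3-dipolar cycloaddition of a nitrone to an alkene.

Both reactions have the same nitrone on the left-hand side: N4 carries an allyl group and the positive charge, is double-bonded to the methylene carbon C5, and is bonded to O8, which carries the negative charge. The other molecule on the left is an alkene with a methylene end at C2, double-bonded to C9, which carries the substituent. On the right-hand side of each reaction stands one neutral molecule built around a saturated ring of five atoms: N4, C5, C2, C9 and O8. The right-hand side has two new bonds, C5-C2 and O8-C9, in both reactions. C5-N4 drops to a single bond, C2-C9 drops to a single bond, and the charges on N4 and O8 are gone. The one group changed is the substituent on C9: an acetoxy group, bonded through its oxygen, in the acetoxy member, and a cyclopropyl group, bonded through a ring carbon, in the cyclopropyl member. On both sides of each reaction that group sits directly on C9, an atom whose bonds change: an alkene carbon on the left, a ring carbon bonded to O8 and C2 on the right.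

The same structures, those optimised in the gas phase, are used in both media; reaction energies are ranked with their signs, the more negative being the lower, and not ranked at 1.0 kcal/mol or less apart; the level B3LYP-D3(BJ)/def2-SVP and electronic energy are common to the four reaction energies; a reaction energy is, for both members, the difference between the separate, relaxed molecules of the two sides, left-hand side subtracted from right-hand side. The acetoxy member has a reaction energy of -37.7 kcal/mol in the gas phase, the cyclopropyl member one of -32.2 kcal/mol: the acetoxy member is lower in reaction energy by 5.5 kcal/mol. In a conductor-like polarizable continuum model of acetonitrile, -35.4 kcal/mol is computed as the reaction energy of the acetoxy member, -29.1 kcal/mol as that of the cyclopropyl member; the two differ by 6.3 kcal/mol, with the acetoxy member the lower. The difference, the cyclopropyl member's reaction energy less the acetoxy member's, is what a formal exchange would cost or give: the cyclopropyl member's reaction forwards together with the acetoxy member's backwards. The acetoxy member's reaction energy shifts by +2.3 kcal/mol between the gas phase and the conductor-like model of acetonitrile; the cyclopropyl member's shifts by +3.1 kcal/mol: the difference goes from +5.5 kcal/mol to +6.3 kcal/mol, a change of 0.8 kcal/mol. In this class, where 286 pairs of 353 reactions are counted, the median sizes are 3.9 kcal/mol for the shift of a reaction energy and 0.7 kcal/mol for the change of a difference; in eight pairs out of ten the change stays at 1.4 kcal/mol or less; a lower member can be named in the gas phase in 195 pairs: in the conductor-like model of acetonitrile the same member is lower in 161, the other in none, and the call is too close in 34; that count includes this pair. On a further pair from this class, no correction is applied: the difference in the gas phase is taken over in the conductor-like model of acetonitrile, and eight times out of ten that misses by 1.4 kcal/mol or less; the ranking is kept in 161 of 195 ranked pairs; single reaction energies are shifted at least twice as much, 3.9 kcal/mol against 0.7 kcal/mol in the median; the accuracy of the continuum model is not what these counts test. Held against that rule, this pair's difference changes by 0.8 kcal/mol, within the rule's 1.4 kcal/mol; and the acetoxy member keeps the lower reaction energy from the gas phase to the conductor-like model of acetonitrile.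

How often such an estimate holds was counted on some computed cases of the class; for further cases it may hold less often.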